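A: On seeing `C[C@@H:2]([C:8]#N)[C:3](N)=[O:6]` beside `C/C=C(\N)OC#N`, the forecaster thought of a cyano group hopping from the saturated carbon to the amide oxygen, across the carbonyl carbon.

B: Let us fix the atoms. What do the drawn structures demand?

A: C2-C8 breaks and C8-O6 forms. C2-C3 rises to a double bond. C3-O6 drops to a single bond. The reacting atoms C2, C3, O6 and C8 close a ring of four atoms at the transition state, with the cyano carbon bridging C2 and O6.

B: How did the forecaster get from that ring to a barrier?

A: The forecaster reasoned that a shift through so small a ring would be costly. It reasoned that the migrating group could lend its own pi system only weakly. The forecaster argued that C2 could let the nitrile carbon go with some carbanion character, and that the amide nitrogen could push electron density toward O6 to help the attack on C8. That push and pull was expected to bring the cost down from that of a purely forbidden shift. The barrier was still expected to be high.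

B: And the place of the saddle point along the path?

A: The forecaster judged that the starting amide would be the better-off partner, with its strong carbon-carbon bond. The product was expected to lie above it in energy. The forecaster concluded that the transition state should look like the product.

B: Which leads to the two distances, I take it.

A: Yes. The forecaster pictured a tight ring, and it reasoned that the breaking bond should be stretched beyond its normal length. The forming bond was expected to be the shorter of the two.

B: Then to the calculation. Begin with geometry. What does the bond to oxygen look like?

A: The optimised saddle point has a C8-O6 distance of 1.48 Å at the transition state. For scale, the path ends with a C8-O6 distance of 1.29 Å at the product end of the path. On that distance, the blind forecast of 1.90 Å for C8-O6 at the transition state came out 0.42 Å too long.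

B: And the bond that is given up?

A: It starts from a C2-C8 distance of 1.46 Å at the reactant end of the path, and the saddle point shows a C2-C8 distance of 1.93 Å at the transition state. The forecast of 2.10 Å for C2-C8 came out 0.17 Å too long.

B: Is it a proper saddle point, and what moves in it?

A: It carries a single imaginary frequency of 684i cm-1. Within that mode, of the stretching of the two forming and breaking bonds in the imaginary mode, C2-C8 makes up 60%, and of the stretching of the two forming and breaking bonds in the imaginary mode, C8-O6 makes up 40%. As to the course of the path, the path has a single stage.

B: Lengths are one measure. How far have the bonds themselves changed?

A: A word on conventions: the charges are IAO charges and the bond orders are of Wiberg's kind, in the IAO basis, at B3LYP-D3(BJ)/def2-SVP. The calculation finds a bond order of 0.78 for C8-O6 at the transition state and a bond order of 0.47 for C2-C8. The two bonds of the frame stand at a bond order of 1.22 for C2-C3 and a bond order of 1.19 for C3-O6.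

B: Put as progress?

A: C8-O6 has covered 67% of the way to its product bond order, and C2-C8 has covered 55% of the way to its product bond order. Over both, the two forming and breaking bonds have made 61% of their change in bond order on average. Regarding where the saddle point lies, the blind forecast that the transition state would be late holds: this is a late transition state.

B: What do the charges on the three ring termini do?

A: O6 goes from a charge of -0.48 e on O6 at the reactant end of the path to a charge of -0.31 e on O6 at the transition state. C2 goes from a charge of -0.18 e on C2 at the reactant end of the path to a charge of -0.29 e on C2 at the transition state. The migrating carbon has a charge of 0.12 e on C8 at the reactant end of the path and then a charge of 0.20 e on C8 at the transition state.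

B: Now the energies. Under which convention?

A: Here energies are given in electronic energy at ωB97M-V/def2-TZVP//B3LYP-D3(BJ)/def2-SVP in the gas phase, unless something else is named, and a barrier is counted from the minimum at the reactant end of the path. Between the ends, the computed path has a reaction energy of 44.5 kcal/mol in electronic energy between the minima at the two ends of the path at ωB97M-V/def2-TZVP//B3LYP-D3(BJ)/def2-SVP in the gas phase.

B: How high is the climb?

A: The saddle point stands at a barrier in electronic energy above the minimum at the reactant end of the path at ωB97M-V/def2-TZVP//B3LYP-D3(BJ)/def2-SVP in the gas phase that comes to 85.9 kcal/mol. Against that figure, the blind forecast of 46.0 kcal/mol for the barrier in electronic energy above the minimum at the reactant end of the path at ωB97M-V/def2-TZVP//B3LYP-D3(BJ)/def2-SVP in the gas phase came out 39.9 kcal/mol too low.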